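The structures come first: `c1n[cH:6][n:3][n:7][cH:2]1.COc1ccccc1C[C:9]#[CH:4]>>COc1ccccc1C[c:9]1[cH:6]nc[cH:2][cH:4]1.[N:7]#[N:3]`. The left-hand ring, `c1[cH:2][n:7][n:3][cH:6]n1`, has six atoms, three of them nitrogen and three carbon. C6 carries one hydrogen and stands between N3 and the ring nitrogen that has no label. C2 also carries one hydrogen, and its neighbours are N7 and an unlabelled ring carbon. N3 and N7 are bonded to each other. The partner, `[CH:4]#[C:9]Cc1ccccc1OC`, has a terminal triple bond. C4 carries a hydrogen, while C9 carries a methylene group. That methylene links C9 to a benzene ring, and the methoxy group sits on the ring carbon next to the point of attachment.

Reading across the arrow, C2-C4 and C6-C9 are new bonds, while C2-N7 and N3-C6 break. N7 and N3 leave as `N#N`, and the remaining atoms make up `COc1ccccc1C[c:9]1[cH:4][cH:2]cn[cH:6]1`, with the methylene group still on C9.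

As drawn, from left to right, this step is a Diels-Alder reaction of a triazine or pyridazine with an alkyne in which dinitrogen leaves in the same kinetic step.

From the saddle point the path followed at this level leads down to the aromatic ring and dinitrogen and passes the bicyclic adduct's geometry without stopping at a minimum.

How high is the saddle point of this step, and what does that height depend on? Is there one figure for it, or several?

For the energies, unless something else is named, barriers are counted from the separated molecules and given in electronic energy, in the gas phase, at ωB97M-V/def2-TZVP//B3LYP-D3(BJ)/def2-SVP. On that convention, the calculation arrives at a barrier of 21.5 kcal/mol in electronic energy above the separated molecules at ωB97M-V/def2-TZVP//B3LYP-D3(BJ)/def2-SVP in the gas phase.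

From where is the climb counted? The two partners can also start from the complex they form, which is a minimum of its own. Taken from there, the same saddle point has a barrier of 29.0 kcal/mol in electronic energy above the complex of the two partners at ωB97M-V/def2-TZVP//B3LYP-D3(BJ)/def2-SVP in the gas phase.

How far apart do the two zeros lie on the level of the geometries? Counted from the complex of the two partners the barrier in electronic energy at B3LYP-D3(BJ)/def2-SVP in the gas phase is 9.6 kcal/mol higher than counted from the separated molecules. One caution: in a basis of this size each partner borrows the other's basis functions once the two are close, which lowers the complex and the transition state by a few kcal/mol against the separated molecules (basis-set superposition).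

What becomes of the count when the geometries stay and the level of the energy changes? Side by side, the barrier in electronic energy above the separated molecules in the gas phase, always with the saddle point and the minima on both sides as optimised at B3LYP-D3(BJ)/def2-SVP, comes to 16.5 kcal/mol at B3LYP-D3(BJ)/def2-SVP, 27.2 kcal/mol at B3LYP/6-31G(d), 20.8 kcal/mol at B3LYP-D3(BJ)/def2-TZVP, 19.2 kcal/mol at M06-2X/6-311+G(d,p) and 21.5 kcal/mol at ωB97M-V/def2-TZVP.

Each of these can be set against the level on which the geometries were optimised. Beginning with the smallest basis of the three, from B3LYP-D3(BJ)/def2-SVP to B3LYP/6-31G(d)//B3LYP-D3(BJ)/def2-SVP the barrier, counted from the separated molecules, rises by 10.7 kcal/mol (this shift includes the effect of dropping the dispersion correction); both barriers are in electronic energy in the gas phase. Next, from B3LYP-D3(BJ)/def2-SVP to B3LYP-D3(BJ)/def2-TZVP//B3LYP-D3(BJ)/def2-SVP the barrier, counted from the separated molecules, rises by 4.3 kcal/mol; both barriers are in electronic energy in the gas phase. For the remaining functional, from B3LYP-D3(BJ)/def2-SVP to M06-2X/6-311+G(d,p)//B3LYP-D3(BJ)/def2-SVP the barrier, counted from the separated molecules, rises by 2.7 kcal/mol; both barriers are in electronic energy in the gas phase.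

What does a continuum around the molecules do to the count? For one solvent there are two models: going from the gas phase to a conductor-like polarizable continuum model of acetonitrile at B3LYP-D3(BJ)/def2-SVP, in electronic energy, raises the barrier, counted from the separated molecules, by 2.8 kcal/mol, and going from the gas phase to the SMD (solvation model based on density) continuum model of acetonitrile at B3LYP-D3(BJ)/def2-SVP, in electronic energy, raises the barrier, counted from the separated molecules, by 3.8 kcal/mol. The second solvent also comes with two: going from the gas phase to a conductor-like polarizable continuum model of toluene at B3LYP-D3(BJ)/def2-SVP, in electronic energy, raises the barrier, counted from the separated molecules, by 1.6 kcal/mol, and going from the gas phase to the SMD (solvation model based on density) continuum model of toluene at B3LYP-D3(BJ)/def2-SVP, in electronic energy, raises the barrier, counted from the separated molecules, by 2.9 kcal/mol.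

Where does the step lead? The path ends at the ring and dinitrogen.

The step has a reaction energy of -96.1 kcal/mol in electronic energy between the minima at the two ends of the path at B3LYP-D3(BJ)/def2-SVP in the gas phase.

The step has a reaction energy of -97.8 kcal/mol in electronic energy between the minima at the two ends of the path at ωB97M-V/def2-TZVP//B3LYP-D3(BJ)/def2-SVP in the gas phase.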